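Question: in the step `N#Cc1ccc(-c2ccc(-[c:1]3[n:9][s:7][c:6](=O)[o:2]3)o2)cc1>>N#Cc1ccc(-c2ccc([C:1]#[N+:9][S-:7])o2)cc1.O=[C:6]=[O:2]`, which bonds change, and how high is the barrier of this one saddle point in each setting of the calculation?

C1 carries a furan ring, joined through a furan carbon next to the furan oxygen. The other carbon next to that oxygen carries a phenyl ring, and a cyano group stands para to this link. The reactant `N#Cc1ccc(-c2ccc(-[c:1]3[n:9][s:7][c:6](=O)[o:2]3)o2)cc1` holds a five-membered ring of two carbons, one nitrogen, one sulfur and one oxygen. Around that ring the atoms run C1, N9, S7, C6, O2 and back to C1. C6 also carries a carbonyl oxygen, which has no label. N9 and S7 carry no substituent.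

The drawn products show what must happen. One is `O=[C:6]=[O:2]`, carbon dioxide, which holds C6, O2 and the carbonyl oxygen. The other is `N#Cc1ccc(-c2ccc([C:1]#[N+:9][S-:7])o2)cc1`, which keeps the furan, the phenyl ring and the cyano group and ends in a chain of C1, N9 and S7. To release carbon dioxide, the ring must lose both of the bonds that tie C6 and O2 to the rest. C1-O2 breaks, and S7-C6 breaks in the same step. C6-O2 rises to a double bond. C1-N9 stands as a triple bond in the drawn product, with a formal plus charge on N9 and a formal minus charge on the terminal S7. The nitrogen-sulfur link stays in place as drawn, and the bonds of the furan, the phenyl ring and the cyano group stand outside the list of changes.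

Energies are electronic, at B3LYP-D3(BJ)/def2-SVP; the barrier is counted from the minimum at the reactant end of the path; each number in a solvent rests on single points at the gas-phase geometries and is set against the gas phase; 0.5 kcal/mol or less counts as about the same.

The calculation gives this step a barrier of 35.6 kcal/mol in the gas phase.

The conductor-like model lowers the barrier by 0.1 kcal/mol in acetonitrile and leaves it unchanged to the tenth of a kcal/mol in toluene: both count as about the same as in the gas phase.

SMD lowers the barrier by 0.5 kcal/mol in acetonitrile and lowers it by 0.5 kcal/mol in toluene: both count as about the same as in the gas phase.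

For each solvent the two continuum models, the conductor-like one and SMD, give barriers within 0.5 kcal/mol of each other.

The charges are IAO charges.

The labelled atoms are C1, the ring carbon bearing the furan; N9 and S7, the ring nitrogen and sulfur; C6, the carbonyl carbon; and O2, the ring oxygen: at them C1-O2 and S7-C6 break, C1-N9 becomes the triple bond of the drawn product and C6-O2 becomes a double bond.

At the transition state the labelled atoms bear 0.21 e less charge, signs aside, than at the reactant end of the path.

In every 100 steps computed alike whose labelled atoms bear over 0.10 e less charge, signs aside, at the transition state, acetonitrile in the conductor-like model lowers the barrier in 31, raises it in 34 and leaves it about the same in 35: this step belongs to the 35 with about the same barrier; in SMD acetonitrile leaves this step's barrier about the same. B3LYP-D3(BJ)/def2-SVP puts this step's gas-phase barrier too low: on the same geometries ωB97M-V/def2-TZVP gives 44.2 kcal/mol.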